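Drawn as `COC(=O)[c:8]1[n:2][n:11][cH:7][n:10][n:5]1.CCO[C:1]#[CH:3]>>CCO[C:1]1=[CH:3][C@:8]2(C(=O)OC)[N:2]=[N:11][C@H:7]1[N:10]=[N:5]2`, the step brings together two molecules with these groups at the reacting carbons: a methyl ester group sits on C8 and a hydrogen on C7, while an ethoxy group sits on C1 and a hydrogen on C3. The step drawn here, read from left to right, is a Diels-Alder reaction of an azine with an alkyne. The azine is a six-membered ring of four nitrogen atoms and two carbon atoms, with C8 and C7 opposite each other: N2 and N11 lie between them on one side of the ring, N5 and N10 on the other. The alkyne joins C1 and C3 by a triple bond. The pairing as drawn links the carbon with the ester group to the alkyne carbon with the hydrogen, as C8-C3 forms, and the ring carbon with the hydrogen to the carbon with the ethoxy group, as C7-C1 forms. C3-C1 becomes a double bond. In the azine ring, C8-N2, C8-N5, N11-C7 and N10-C7 each drop to a single bond, while N2-N11 and N5-N10 each rise to a double bond. New in the product is a bicyclic frame: C8 and C7 are its bridgeheads, joined by three bridges of two atoms each, one of carbon and two of nitrogen. C8 now bears the ester group, C3, N2 and N5; C7 bears its hydrogen, C1, N11 and N10. On the carbon bridge, C1 bears the ethoxy group and C3 a hydrogen. The two barriers told here count from the separated molecules; in this class two molecules meet at the saddle point; all at B3LYP-D3(BJ)/def2-SVP, geometries and harmonic frequencies too, as ideal gases at 298.15 K and 1 atm each. A free energy of activation holds more than the electronic barrier: the changes in zero-point energy and thermal enthalpy, and the entropy change times minus the temperature. In free energy the barrier of this step reads 23.3 kcal/mol, in electronic energy 8.8 kcal/mol: they differ by the correction, +14.5 kcal/mol. By itself the entropy term is +14.2 kcal/mol: two molecules that moved freely are one unit at the saddle point, and that motion is now vibration. 182 steps counted for the class: a median correction of +14.5 kcal/mol, four in five between +12.5 kcal/mol and +16.4 kcal/mol; this step's correction lies inside that range. The class's lesson for a further step: electronic barrier plus 14.5 kcal/mol for the barrier in free energy; a margin of 2.0 kcal/mol covered at least four in five counted steps. 8.8 kcal/mol plus 14.5 kcal/mol makes 23.3 kcal/mol; computed: 23.3 kcal/mol; the gap, 0.0 kcal/mol, lies inside the margin.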